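`N#CC[N:7]=[N+:4]=[N-:9].Fc1ccc([C:3]#[CH:2])cc1`

Look for N7-C2 and N9-C3, the two bonds that have to be made, in the reaction as drawn: `N#CC[N:7]=[N+:4]=[N-:9].Fc1ccc([C:3]#[CH:2])cc1>>N#CC[n:7]1[n:4][n:9][c:3](-c2ccc(F)cc2)[cH:2]1`. As drawn, from left to right, this step is a 1,3-dipolar cycloaddition of an azide to an alkyne.

What are you looking at on the left? One molecule is an organic azide, a chain of three nitrogens, N7, N4 and N9, drawn with two double bonds, a formal plus charge on N4 and a formal minus charge on N9. N7 is the end that bears a substituent: a methylene carbon, which in turn carries the cyano group. The other molecule is a terminal alkyne with the triple bond C2-C3. What sits on its two carbons? C2 bears a hydrogen, and C3 bears a phenyl ring with a fluorine para to the alkyne.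

Which atoms pair up? N7, the substituted end of the azide, bonds to C2, the carbon with the hydrogen. N9, the bare end, bonds to C3, the carbon with the phenyl ring. Does anything break? As drawn, no bond breaks: N4-N9, a double bond in the azide, and C2-C3, the triple bond of the alkyne, both end up as ring bonds.

What is new on the right? A five-membered ring, drawn with no formal charges. In it, N7 bears the cyanomethyl group, C2 a hydrogen and C3 the fluorophenyl ring.

Measured from the separated molecules, the two barriers share one level, B3LYP-D3(BJ)/def2-SVP in the gas phase, which also gave geometries and harmonic frequencies; in this class two molecules meet at the saddle point. Vibrations keep half a quantum each even at absolute zero: the zero-point energy; its change on the way to the saddle point goes into the barrier. This step's barrier: 14.4 kcal/mol in electronic energy, 14.9 kcal/mol with zero-point energy; the correction is +0.5 kcal/mol. 177 steps of the class are counted: their median correction is +0.7 kcal/mol, and four of five run from +0.5 kcal/mol to +0.9 kcal/mol; this step's correction lies at the lower end of that range. For a further step of the class: its electronic barrier plus 0.7 kcal/mol, margin 0.2 kcal/mol: enough in at least four of five counted steps. 14.4 kcal/mol plus 0.7 kcal/mol makes 15.1 kcal/mol; computed: 14.9 kcal/mol; the gap, 0.2 kcal/mol, lies inside the margin.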